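The forecaster could see the structures and the two bonds that change; it could see no number of the calculation. The reaction as drawn is `CCc1ccc(-c2ccc(C(=O)N(C)[C@H]3CCN(C(=O)N4CC[C@@H]([N:1](CCC[CH2:8][Br:9])C(C)C)C4)C3)s2)cc1>>CCc1ccc(-c2ccc(C(=O)N(C)[C@H]3CCN(C(=O)N4CC[C@@H]([N+:1]5(C(C)C)CCC[CH2:8]5)C4)C3)s2)cc1.[Br-:9]`.

The drawing shows a displacement of bromide by an amine of the same chain, which closes a ring.

N1 carries an isopropyl group, a ring carbon and a chain of four carbons, and Br9 sits on C8 at the far end of that chain. N1-C8 forms and C8-Br9 breaks. The drawn product bears a positive charge on N1, beside a bromide anion. Its new ring has five members.

What barrier should such a step have? The forecaster reasoned that a neutral molecule becoming an ion pair in the gas phase would have only the attraction within the pair and the polarisable rest of the molecule to support the charges. It argued that this should push the barrier up. The forecaster thought that the primary carbon, the bromide leaving group and the alkyl-substituted nitrogen should make the step easier. It judged that closing a five-membered ring should freeze only a few chain rotors. The isopropyl group and the ring on the nitrogen were expected to make the quaternary geometry costly to reach. The forecaster concluded that these effects should balance at one value for the barrier.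

What should the transition state look like? The forecaster expected C8-Br9 to be stretched beyond its normal length, reflecting ionisation. It expected N1-C8 to stay longer than a finished ammonium bond, and it reasoned that the groups around N1 would keep that bond from being shorter.

Now the calculation. The energies and coordinates were obtained with the neural network potential OrbMol v2. The zero is the minimum on the reactant side, in gas-phase free energy (298 K, 1 atm, low modes after Grimme).

How do the two sides compare? The step carries a 5.7 kcal/mol reaction energy from start to end of the path, the products staying together as an ion pair.

How high is the saddle point? It comes with a barrier of 27.6 kcal/mol. The blind forecast of 23.0 kcal/mol for the barrier was 4.6 kcal/mol too low. The path began from one initial conformer.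

How far have the two bonds changed at the saddle point? The Wiberg bond orders come from GFN2-xTB. The computed structure has an N1-C8 bond order of 0.34 at the transition state beside a C8-Br9 bond order of 0.53.

Now the length of the bond to bromine. The reactant has C8-Br9 of length 1.95 Å at the reactant end, and the saddle point has C8-Br9 at 2.54 Å at the transition state. The guess of 2.52 Å for C8-Br9 lay 0.02 Å too short.

Now the forming bond. The product shows N1-C8 at 1.52 Å at the end of the path, and the saddle point shows N1-C8 of length 2.03 Å at the transition state. The forecast of 2.05 Å for N1-C8 turned out 0.02 Å too long. The potential approximates ωB97M-V/def2-TZVPD. The uphill reaction energy belongs to the gas phase. A polar solvent stabilises the ammonium and bromide ions, and there such a ring closure runs downhill.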